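In `C1CC1[N+:1]([CH-:3][CH:9]=[CH2:7])=[CH2:4]>>C1CC1[N:1]1[CH:3]=[CH:9][CH2:7][CH2:4]1`, the two methylene ends C4 and C7 carry hydrogens alone; C4 stands on N1, which also bears a cyclopropyl group, and C7 stands on C9. The step drawn here, read from left to right, is a 1,5-electrocyclisation of a C-vinyl azomethine ylide. The reactant is an open chain of five atoms, C4, N1, C3, C9 and C7, with a formal positive charge on N1 and a formal negative charge on C3. As drawn, it has one double bond between N1 and C4 and another between C9 and C7, and C3 and C9 each carry one hydrogen. The product is an uncharged five-membered ring with nitrogen as its one heteroatom. The new bond is C4-C7, which closes the ring. No link between two atoms is gone from the drawing. N1-C4 drops to a single bond, C9-C7 drops to a single bond, and C3-C9 rises to a double bond, the one double bond of the product. The comparison is of electronic energies in the gas phase; reaction energies are differences between the reactant and the product, each at its lowest located minimum; the geometries come from B3LYP-D3(BJ)/def2-SVP and stay the same at both levels. This step's reaction energy reads -38.5 kcal/mol at B3LYP-D3(BJ)/def2-SVP and -35.8 kcal/mol at B3LYP-D3(BJ)/def2-TZVP; that is a shift of +2.7 kcal/mol. Over 124 counted steps of this class, the median shift is +2.9 kcal/mol, with eight of ten between +2.3 kcal/mol and +3.9 kcal/mol; among those counted, this step lies inside that span. For a further step of this class, the estimate of the reaction energy at B3LYP-D3(BJ)/def2-TZVP is the value at B3LYP-D3(BJ)/def2-SVP plus 2.9 kcal/mol, with a margin of 1.0 kcal/mol (how far the span above reaches from its median); the margin is on the shift between the two levels alone, not on how accurate either level is. Worked on this step, -38.5 kcal/mol plus 2.9 kcal/mol makes -35.6 kcal/mol; at B3LYP-D3(BJ)/def2-TZVP the calculation gives -35.8 kcal/mol; 0.2 kcal/mol apart, inside the margin.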